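`C/[CH:5]=[CH:8]/[CH2:9][CH2:4]/[CH:2]=[CH:1]/C=O`

A methyl group sits on C5 and an aldehyde group on C1 of `C/[CH:5]=[CH:8]/[CH2:9][CH2:4]/[CH:2]=[CH:1]/C=O`. C5 is double-bonded to C8, and C1 is double-bonded to C2. The two double bonds are held apart by the methylene pair C9 and C4, which carry no substituent.

What has to change? The two substituted ends are joined: C5-C1 forms and C9-C4 breaks. C8-C9 rises to a double bond, and so does C4-C2. C5-C8 drops to a single bond, and so does C2-C1. The whole step is `C/[CH:5]=[CH:8]/[CH2:9][CH2:4]/[CH:2]=[CH:1]/C=O>>C[C@H:5]([CH:8]=[CH2:9])[C@@H:1](C=O)[CH:2]=[CH2:4]`.

Where, then, is the fork? Both paths make and break the same bonds, and in each the reacting atoms form a ring of six atoms. They go by different names, boat and chair, both with the aldehyde group s-trans to the C2-C1 double bond. The boat path ends in `C=C[C@H](C=O)[C@H](C)C=C` and the chair path in `C=C[C@@H](C=O)[C@H](C)C=C`, two diastereomers.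

What might the structures alone lead one to expect? The forecaster reasoned that neither the aldehyde nor the methyl group would force a boat. The forecaster pictured the two partial bonds as staggered in the chair. The forecaster expected that the hydrogens on C8 and C2 would point at each other across the boat and raise the repulsion. The forecaster thought that both groups would act alike in the two geometries. The gap should then be the intrinsic preference for the chair, somewhat reduced by an aldehyde expected to loosen the forming bond. The forecaster expected that the chair path would have the lower barrier and put a figure on the gap.

Unless something else is named, an energy here is an electronic energy at ωB97M-V/def2-TZVP on geometries from B3LYP-D3(BJ)/def2-SVP in the gas phase, and a barrier is counted from the reactant at its lowest located minimum. On the order of the two paths: the blind forecast that the chair path would have the lower barrier holds: the barrier in electronic energy above the reactant at its lowest located minimum at ωB97M-V/def2-TZVP//B3LYP-D3(BJ)/def2-SVP in the gas phase on the boat path, 46.8 kcal/mol, is higher than that on the chair path, 39.4 kcal/mol. The blind forecast of 5.0 kcal/mol for the gap by which the chair path would lie below the other, both barriers taken in electronic energy above the reactant at its lowest located minimum at ωB97M-V/def2-TZVP//B3LYP-D3(BJ)/def2-SVP in the gas phase, came out 2.4 kcal/mol too small.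

What do the two saddle points look like? The boat path has C5-C1 at 2.36 Å and C9-C4 at 2.49 Å at the boat transition state. The chair path has C5-C1 at 2.20 Å and C9-C4 at 2.32 Å at the chair transition state.

Bond orders come next. By bond order is meant the Wiberg bond order in the IAO basis, at B3LYP-D3(BJ)/def2-SVP.

How far has each bond changed on the boat path? There, C5-C1 has made 34% of its change in bond order at the boat transition state, and C9-C4 has made 75% of its change in bond order. C9-C4 is further along than C5-C1 at the boat transition state.

And on the chair path? Here, C5-C1 has made 42% of its change in bond order at the chair transition state, and C9-C4 has made 69% of its change in bond order. At the chair transition state, C5-C1 is less advanced than C9-C4. Along the path as a whole, the transition state is central in both paths.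

Now the two paths as rivals. The chair path is favoured over the boat path, of the paths computed. The barrier in electronic energy above the reactant at its lowest located minimum at ωB97M-V/def2-TZVP//B3LYP-D3(BJ)/def2-SVP in the gas phase of the chair path lies 7.4 kcal/mol below that of the boat path. For comparison, the barrier in electronic energy above the reactant at its lowest located minimum at B3LYP-D3(BJ)/def2-SVP in the gas phase on the boat path, 38.2 kcal/mol, is higher than that on the chair path, 32.7 kcal/mol.

What about the two products? Here the reaction energy in electronic energy between the separate, relaxed molecules of the two sides at ωB97M-V/def2-TZVP//B3LYP-D3(BJ)/def2-SVP in the gas phase on the boat path, 7.1 kcal/mol, and that on the chair path, 6.6 kcal/mol, are about the same.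

Bond by bond, the two saddle points can now be set side by side. The share of its change in bond order that C5-C1 has made at the chair transition state, 42%, is larger than that at the boat transition state, 34%, and the share of its change in bond order that C9-C4 has made at the boat transition state, 75%, is larger than that at the chair transition state, 69%.

Does the C5-C1 distance at the transition state go along with the barrier in this pair?

In this pair the lower barrier in electronic energy above the reactant at its lowest located minimum at ωB97M-V/def2-TZVP//B3LYP-D3(BJ)/def2-SVP in the gas phase goes with the shorter C5-C1 distance at the transition state.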